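The question set is this: for the step `C/[N:2]=[CH:4]/[CH-:7][N+:8]#[C:6]c1ccco1>>C[n:2]1[cH:4][cH:7][n:8][c:6]1-c1ccco1`, how high is the barrier at each of three levels of theory, and how far apart do those levels put it?

The bond to be made is C6-N2, between the carbon that carries the furan ring and the nitrogen that carries the methyl group, and the drawing marks no bond as broken outright. C6-N2 closes the five-membered ring of N2, C4, C7, N8 and C6. Other bonds of that ring are redrawn as it closes. C4-N2 drops to a single bond, and C7-C4 rises to a double bond. C6-N8, a triple bond on the left, is a ring bond on the right. The formal plus on N8 and the formal minus on C7 stand in the reactant alone, and the product is drawn neutral.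

The step drawn here, read from left to right, is a ring closure of a C-imidoyl nitrile ylide to an imidazole.

The structures of the saddle point and of the minima on both sides come from an optimisation at B3LYP-D3(BJ)/def2-SVP, and the other two levels are single points on those structures. This leaves three questions open. How high is the saddle point at the level of the geometry? What do the single points give for the same saddle point? How far does each single point lie from the level of the geometry?

The level is B3LYP-D3(BJ)/def2-SVP in the gas phase, the energies are given in electronic energy and a barrier is counted from the minimum at the reactant end of the path, unless something else is named.

For the ring closure itself, the calculation has a 1.9 kcal/mol barrier above the minimum at the reactant end of the path, in electronic energy at B3LYP-D3(BJ)/def2-SVP in the gas phase. Now the single points, one level after the other, each on the same structures. The next level has a 3.1 kcal/mol barrier above the minimum at the reactant end of the path, in electronic energy at B3LYP/def2-SVP//B3LYP-D3(BJ)/def2-SVP in the gas phase. The remaining level has a 1.9 kcal/mol barrier above the minimum at the reactant end of the path, in electronic energy at PBE0-D3(BJ)/def2-SVP//B3LYP-D3(BJ)/def2-SVP in the gas phase.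

Now the reaction energies, for the same pair of minima, in the same order of levels. The step that closes the ring has a -59.2 kcal/mol reaction energy between the minima at the two ends of the path, in electronic energy at B3LYP-D3(BJ)/def2-SVP in the gas phase. The next level has a -56.8 kcal/mol reaction energy between the minima at the two ends of the path, in electronic energy at B3LYP/def2-SVP//B3LYP-D3(BJ)/def2-SVP in the gas phase. The remaining level has a -66.4 kcal/mol reaction energy between the minima at the two ends of the path, in electronic energy at PBE0-D3(BJ)/def2-SVP//B3LYP-D3(BJ)/def2-SVP in the gas phase.

Last comes the distance of each single point from the level of the geometry, for the barrier, again in the same order. At B3LYP-D3(BJ)/def2-SVP, in electronic energy, the D3(BJ) dispersion term lowers the barrier, counted from the minimum at the reactant end of the path, by 1.2 kcal/mol. For the remaining single point, from B3LYP-D3(BJ)/def2-SVP to PBE0-D3(BJ)/def2-SVP//B3LYP-D3(BJ)/def2-SVP the barrier, counted from the minimum at the reactant end of the path, moves by 0.0 kcal/mol: the two values count as about the same; both barriers are in electronic energy in the gas phase.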